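`C[C:8]1=[CH:4][C@@H:9](C)[N:3]=[N:1][CH2:2]1`

The two carbon atoms attached to nitrogen differ as drawn: C9 carries a methyl group and one hydrogen and is a stereocentre, whereas C2 is a methylene with two hydrogens. The ring's carbon-carbon double bond lies between C8 and C4. C8 carries a second methyl group and C4 one hydrogen. C8 is bonded to C2 and C4 to C9, so each alkene carbon stands next to one of the carbons attached to nitrogen. The reactant is `CC1=C[C@@H](C)N=NC1`, or with its labels `C[C:8]1=[CH:4][C@@H:9](C)[N:3]=[N:1][CH2:2]1`: a neutral six-membered ring of C8, C4, C9, N3, N1 and C2, with N3 and N1 joined by a double bond, N3 bonded to C9 and N1 bonded to C2.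

The reaction as drawn is `C[C:8]1=[CH:4][C@@H:9](C)[N:3]=[N:1][CH2:2]1>>C[C:8](/[CH:4]=[CH:9]/C)=[CH2:2].[N:3]#[N:1]`, and it takes this ring apart. C9-N3 breaks and C2-N1 breaks, which releases the two nitrogen atoms as dinitrogen, `[N:3]#[N:1]`, in which N1-N3 rises to a triple bond. Among the carbons, C9-C4 rises to a double bond, C8-C2 rises to a double bond, and C4-C8 drops to a single bond. No new bond joins atoms that are apart in the reactant.

The carbon product is `[CH2:2]=[C:8](C)/[CH:4]=[CH:9]/C`, an open chain with two carbon-carbon double bonds joined by a single bond. The former ring methylene C2 is now its terminal methylene end. The methyl group on C8 stays on C8, an inner carbon of the chain beside that end. C4 keeps its hydrogen. C9 keeps its methyl group and its hydrogen, and the stereocentre of the reactant is gone. In its place the product is drawn with an (E) double bond at C4 and C9, its methyl group lying across that bond from C8.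

For this reaction's class there is a card, counted over 36 reactions that we computed ourselves; as drawn, each is a retro-Diels-Alder loss of dinitrogen from a 3,6-dihydropyridazine to a diene, and each has a path that joins its two ends; all of them are computed here along the path that forms the new stereogenic double bond in the (E) form, start from a 3,6-dihydropyridazine with groups beside nitrogen and on the double bond, and vary in the group on a double-bond carbon of 3,6-dihydropyridazine, with a fixed methyl group on the saturated ring carbon on the far side of the double bond. At ωB97M-V/def2-TZVP//B3LYP-D3(BJ)/def2-SVP in the gas phase, all energies are electronic; a barrier counts from the minimum at the reactant end of the path. From 11.6 kcal/mol to 12.9 kcal/mol run the middle eight tenths of the card's barriers; the median of all is 12.3 kcal/mol. As an estimate for a member left out, the median of the others has a mean absolute error of 0.5 kcal/mol; for 97% of the members it lies within two kcal/mol. Left out in its turn, this reaction is given 12.3 kcal/mol. Computed for this reaction itself, the barrier is 13.3 kcal/mol. Among the card's barriers this one lies over the upper end of the span that holds eight of ten. The estimate came out 1.0 kcal/mol too low, a miss about as large as the card's mean error of 0.5 kcal/mol. At the saddle point, C9-N3 measures 1.84 Å to 1.90 Å in eight of ten of the card's reactions, 1.88 Å by the card's estimate and 1.86 Å in the calculation; C2-N1 measures 1.74 Å to 1.81 Å in eight of ten of the card's reactions, 1.77 Å by the card's estimate and 1.82 Å in the calculation. The saddle point is early, judged by how far the bond changes have come.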